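Which groups sit on or next to the reacting atoms of `c1coc([C:9]2=[CH:4][C@@H:3]3O[C@H:8]2[CH:7]=[CH:6]3)c1`? A furan ring hangs on C9, and C9 is double-bonded to C4. These two carbons make up one bridge between C3 and C8. C7 and C6 make up a second bridge, also double-bonded, and this one carries nothing but hydrogen. An oxygen links C3 and C8 as the third bridge, and each of these two carbons bears one hydrogen. Both paths start from this skeleton and use the same labels.

Which bonds does each path break? Path 1 is `c1coc([C:9]2=[CH:4][C@@H:3]3O[C@H:8]2[CH:7]=[CH:6]3)c1>>o1[cH:8][cH:7][cH:6][cH:3]1.c1coc([C:9]#[CH:4])c1`. Here C8-C9 and C3-C4 break, the bridge with the furan ring leaves as the alkyne `C#Cc1ccco1`, and `c1ccoc1` remains. Path 2 is `c1coc([C:9]2=[CH:4][C@H:3]3O[C@@H:8]2[CH:7]=[CH:6]3)c1>>[CH:6]#[CH:7].c1coc(-[c:9]2[cH:8]o[cH:3][cH:4]2)c1`. Here C8-C7 and C3-C6 break, the bare bridge leaves as `C#C`, and `c1coc(-c2ccoc2)c1` remains. The reactants drawn for the two paths are mirror images, but either enantiomer can take either path. The fork therefore lies in which bridge departs.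

What should separate the two paths? The forecaster reasoned that each path would give a new furan ring and an alkyne, with a similar payoff. It judged that the deciding difference would lie at the transition state. The forecaster pictured radical-like character building up on the carbons where the bonds break. In path 1 one such bond would end at C9, and the furan ring on C9 should spread that character directly. In path 2 the breaking bonds would end at the bare C6 and C7, and C9 would sit inside the forming ring, where its substituent should do little. The forecaster expected that path 1 would have the lower barrier, and it guessed the size of the gap as well.

How high are the barriers? Now the energies: what follows is electronic energy at ωB97M-V/def2-TZVP on geometries from B3LYP-D3(BJ)/def2-SVP in the gas phase wherever nothing else is named, with each barrier counted from the reactant at its lowest located minimum. On the two barriers, the blind forecast that path 1 would have the lower barrier holds: the barrier in electronic energy above the reactant at its lowest located minimum at ωB97M-V/def2-TZVP//B3LYP-D3(BJ)/def2-SVP in the gas phase on path 2, 42.7 kcal/mol, is higher than that on path 1, 41.3 kcal/mol. The blind forecast of 3.0 kcal/mol for the gap by which path 1 would lie below the other, both barriers taken in electronic energy above the reactant at its lowest located minimum at ωB97M-V/def2-TZVP//B3LYP-D3(BJ)/def2-SVP in the gas phase, came out 1.6 kcal/mol too large, which counts as a hit.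

Which path does the calculation set ahead? Path 1 is favoured over path 2, of the paths computed. In numbers, the barrier in electronic energy above the reactant at its lowest located minimum at ωB97M-V/def2-TZVP//B3LYP-D3(BJ)/def2-SVP in the gas phase of path 1 lies 1.4 kcal/mol below that of path 2.

Where do the two saddle points stand between reactant and products? Bond orders are Wiberg bond orders in the IAO basis and charges are IAO charges, at B3LYP-D3(BJ)/def2-SVP. Along the path, the transition state is central in both paths. For the two breaking bonds of path 1, C8-C9 stands at 64% of its change in bond order at the transition state of path 1, and C3-C4 stands at 56% of its change in bond order. For the two breaking bonds of path 2, C8-C7 stands at 56% of its change in bond order at the transition state of path 2, and C3-C6 stands at 63% of its change in bond order.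

What do the charges show? At the two carbons that carry the oxygen, the two paths are about the same in the charge on C8 and the charge on C3, all at the transition state. The bridge that leaves comes next. Path 1 has C4 with a charge of -0.22 e at the transition state of path 1 and C9 with a charge of -0.08 e. Path 2 has C6 with a charge of -0.23 e at the transition state of path 2 and C7 with a charge of -0.21 e.

What about the products? Set against the reactant, the reaction energy in electronic energy between the separate, relaxed molecules of the two sides at ωB97M-V/def2-TZVP//B3LYP-D3(BJ)/def2-SVP in the gas phase on path 2, 17.0 kcal/mol, and that on path 1, 17.0 kcal/mol, are about the same.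

One question remains: what does the method used for the geometries give for the same two saddle points? For that pair, the barrier in electronic energy above the reactant at its lowest located minimum at B3LYP-D3(BJ)/def2-SVP in the gas phase on path 1, 35.4 kcal/mol, is lower than that on path 2, 37.9 kcal/mol.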